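`Cc1cccc([C:4]#[N+:1][S-:3])c1.CC(=O)[C:8]#[CH:6]`

Look first at what sits on the reacting atoms. In the first molecule, C4 carries a benzene ring with a methyl group on it and is triple-bonded to N1, and N1 carries S3. In the second molecule, C8 carries the acetyl group, and C6, at the other end of the triple bond, carries one hydrogen. Here is the step as drawn: `Cc1cccc([C:4]#[N+:1][S-:3])c1.CC(=O)[C:8]#[CH:6]>>CC(=O)[c:8]1[s:3][n:1][c:4](-c2cccc(C)c2)[cH:6]1`. The step drawn here, read from left to right, is a 1,3-dipolar cycloaddition of a nitrile sulfide to an alkyne.

Which bonds must form? C4-C6 and S3-C8. The product holds a ring of five atoms, with sulfur and nitrogen side by side.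

What would you expect from the structures alone? The forecaster reasoned that the sulfur end of the dipole would be soft and nucleophilic. The forecaster mistakenly argued that the acetyl group would make C8 the electrophilic site, when in fact it makes the far carbon, C6, the electrophilic one. On that mistaken premise, pairing S3 with C8 and C4 with C6 should push the barrier down. The forecaster judged the dipole to be an unstable starting point. Two new sigma bonds and a stabilised ring should more than repay the pi bonds lost, so the reaction should run strongly downhill.

How high is the barrier, then? Before any number, one convention: unless something else is named, an energy here is an electronic energy at ωB97M-V/def2-TZVP on geometries from B3LYP-D3(BJ)/def2-SVP in the gas phase, and a barrier is counted from the separated molecules. On that footing the calculation gives a 7.8 kcal/mol barrier in electronic energy above the separated molecules at ωB97M-V/def2-TZVP//B3LYP-D3(BJ)/def2-SVP in the gas phase. The blind forecast of 13.0 kcal/mol for the barrier in electronic energy above the separated molecules at ωB97M-V/def2-TZVP//B3LYP-D3(BJ)/def2-SVP in the gas phase lies 5.2 kcal/mol over the calculated value.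

Can you quote this saddle point another way? Yes: ask where you start counting. The two partners can stand as separated molecules, or they can form a complex at the reactant end of the path. Start from that complex and you read a 15.7 kcal/mol barrier in electronic energy above the complex of the two partners at ωB97M-V/def2-TZVP//B3LYP-D3(BJ)/def2-SVP in the gas phase. How far apart do the two zeros lie? Counted from the complex of the two partners the barrier in electronic energy at B3LYP-D3(BJ)/def2-SVP in the gas phase is 10.4 kcal/mol higher than counted from the separated molecules. Keep basis-set superposition in mind: with a double-zeta basis, partners that sit close use each other's basis functions, so the complex and the saddle point both come out a few kcal/mol too low relative to the separated molecules.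

Now keep every geometry and change the method alone. The barrier in electronic energy above the separated molecules in the gas phase, always with the saddle point and the minima on both sides as optimised at B3LYP-D3(BJ)/def2-SVP, comes to 2.9 kcal/mol at B3LYP-D3(BJ)/def2-SVP, 11.0 kcal/mol at B3LYP/6-31G(d), 7.8 kcal/mol at M06-2X/6-31G(d), 9.1 kcal/mol at M06-2X/def2-TZVP and 7.8 kcal/mol at ωB97M-V/def2-TZVP. What does each method do against the level that made the geometries? Set against B3LYP-D3(BJ)/def2-SVP, B3LYP/6-31G(d)//B3LYP-D3(BJ)/def2-SVP raises the barrier, counted from the separated molecules, by 8.1 kcal/mol, both in electronic energy in the gas phase. Next, set against B3LYP-D3(BJ)/def2-SVP, M06-2X/6-31G(d)//B3LYP-D3(BJ)/def2-SVP raises the barrier, counted from the separated molecules, by 4.9 kcal/mol, both in electronic energy in the gas phase. Finally, set against B3LYP-D3(BJ)/def2-SVP, M06-2X/def2-TZVP//B3LYP-D3(BJ)/def2-SVP raises the barrier, counted from the separated molecules, by 6.2 kcal/mol, both in electronic energy in the gas phase.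

Where does the step lead? The path ends with a reaction energy in electronic energy between the minima at the two ends of the path at ωB97M-V/def2-TZVP//B3LYP-D3(BJ)/def2-SVP in the gas phase that comes to -81.4 kcal/mol. It also carries a reaction energy in electronic energy between the minima at the two ends of the path at B3LYP-D3(BJ)/def2-SVP in the gas phase that comes to -73.8 kcal/mol. The two sides show a reaction energy in electronic energy between the separate, relaxed molecules of the two sides at ωB97M-V/def2-TZVP//B3LYP-D3(BJ)/def2-SVP in the gas phase that comes to -89.8 kcal/mol. The blind forecast of -70.0 kcal/mol for the reaction energy in electronic energy between the separate, relaxed molecules of the two sides at ωB97M-V/def2-TZVP//B3LYP-D3(BJ)/def2-SVP in the gas phase lies 19.8 kcal/mol over the calculated value.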